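What would somebody think who saw only `C=[C:7]1[C-:9](O)[C@@H:5](C)[N@@H+:6]1N` on one side and `C=[C:7](/[C:9](O)=[CH:5]\C)[NH:6]N` on the other? The forecaster thought of an opening of a four-membered ring that carries both a negative and a positive formal charge. The drawing puts the negative charge on C9 and the positive one on N6, with C5 standing between them in the ring. N6-C5 breaks in this step, and the ring is gone in the open chain.

How did the reasoning run from there? The forecaster reasoned that the electrons on C9 would flow toward C5 while the nitrogen would leave as a neutral amine. It reasoned that opening the small ring should help from the very start of the stretch. The forecaster argued that the positive nitrogen would be an excellent leaving group, and that cancelling the two charges should stabilise the open chain greatly in a medium without solvent. From so much driving force the forecaster concluded that the transition state should come early. It expected the breaking bond to be stretched only a little beyond its normal length there, and it expected a low barrier.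

What has to be known to test this? To begin with, the geometry. How long is the bond in the ring, and how long at the saddle point? The calculation gives N6-C5 measuring 1.53 Å at the reactant end of the path and N6-C5 measuring 1.83 Å at the transition state. The saddle point itself shows a single imaginary frequency of 620i cm-1, and the path has a single stage.

A length alone says nothing about how much bonding is left, and that needs a definition: by bond order is meant the Wiberg bond order in the IAO basis, by charge the IAO charge, at B3LYP-D3(BJ)/def2-SVP. On that scale the calculation finds N6-C5 with a bond order of 0.60 at the transition state, and N6-C5 stands at 32% of its change in bond order. What of the two ring bonds at C9? The calculation gives C9-C5 with a bond order of 1.16 and C9-C7 with a bond order of 1.33. Does charge pile up on the leaving nitrogen? It carries a charge of 0.01 e on N6 at the reactant end of the path and then a charge of -0.07 e on N6 at the transition state.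

Now the energies, and with them a convention: what follows is electronic energy at ωB97M-V/def2-TZVP on geometries from B3LYP-D3(BJ)/def2-SVP in the gas phase wherever nothing else is named, with each barrier counted from the minimum at the reactant end of the path. How much does the opening release? The calculation gives a reaction energy of -59.6 kcal/mol in electronic energy between the minima at the two ends of the path at ωB97M-V/def2-TZVP//B3LYP-D3(BJ)/def2-SVP in the gas phase. How high is the climb out of the ring? The calculation gives a barrier of 14.9 kcal/mol in electronic energy above the minimum at the reactant end of the path at ωB97M-V/def2-TZVP//B3LYP-D3(BJ)/def2-SVP in the gas phase.

That leaves the three guesses, one by one. On the place of the saddle point along the path, the blind forecast that the transition state would be early holds: this is an early transition state. On the breaking bond, the blind forecast of 2.00 Å for N6-C5 at the transition state came out 0.17 Å too long. On the height of the climb, the blind forecast of 7.0 kcal/mol for the barrier in electronic energy above the minimum at the reactant end of the path at ωB97M-V/def2-TZVP//B3LYP-D3(BJ)/def2-SVP in the gas phase came out 7.9 kcal/mol too low.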